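Take the bonds to be made and broken in `c1ccc([N+:1](=[CH2:9])[O-:8])cc1.N#CC[CH:3]=[CH2:6]>>N#CC[C@@H:3]1[CH2:9][N:1](c2ccccc2)[O:8][CH2:6]1`, and name them by their labels as you go. As drawn, from left to right, this step is a 1,3-dipolar cycloaddition of a nitrone to an alkene. What has to be made? C9-C3 forms, and O8-C6 forms. What has to be broken? Nothing outright: C9-N1 drops to a single bond, and C3-C6 drops to a single bond. Now look at each molecule in turn. The first, `[CH2:9]=[N+:1]([O-:8])c1ccccc1`, has a phenyl ring on N1, and N1 carries two further partners: the methylene carbon C9 through a double bond and O8 through a single bond. As drawn, N1 has the formal positive charge and O8 the formal negative one. The second, `[CH2:6]=[CH:3]CC#N`, is a chain of four carbons that ends in a cyano group, with C3 and C6 joined by its double bond. What sits at the reacting atoms? C9 bears two hydrogens, and O8 bears nothing beyond N1. C6 is the methylene end of the alkene, with two hydrogens. C3 bears one hydrogen and a cyanomethyl group, a methylene that links it to the cyano group. Which end goes to which? C9 meets C3, the carbon with the cyanomethyl group, and O8 meets C6. What is new in `N#CC[C@H:3]1[CH2:6][O:8][N:1](c2ccccc2)[CH2:9]1`? You now have a ring of five atoms, with the sequence C3, C9, N1, O8, C6, and it has no formal charges; N1 bears the phenyl ring, and C3 is a stereocentre as drawn. Geometries from B3LYP-D3(BJ)/def2-SVP; on them electronic energies in the gas phase, barriers from the complex of the two partners. The two molecules first bind to a complex that lies 8.6 kcal/mol below them at B3LYP-D3(BJ)/def2-SVP; from the separated molecules the saddle point stands at 1.8 kcal/mol: the barriers here count from the complex, where the climb starts. The depth of the complex is no sharp number here: in a double-zeta basis close partners borrow each other's basis functions, and that lowers both the complex and the transition state by a few kcal/mol against the separated molecules. This step's barrier reads 10.4 kcal/mol at B3LYP-D3(BJ)/def2-SVP and 14.4 kcal/mol at ωB97M-V/def2-TZVP, a move by +4.0 kcal/mol. In its class, 386 steps computed alike, the same change comes to +2.8 kcal/mol in the median and to between +1.4 kcal/mol and +4.1 kcal/mol in eight of ten: this step lies inside that span. The barrier at B3LYP-D3(BJ)/def2-SVP with the class's median added came within 1.4 kcal/mol of the barrier at ωB97M-V/def2-TZVP in eight of ten or more of these steps: allow for as much on a next step of the class. For this step the sum is 13.2 kcal/mol and the barrier at ωB97M-V/def2-TZVP 14.4 kcal/mol: 1.2 kcal/mol apart, within the allowance; taken as it is, the barrier at B3LYP-D3(BJ)/def2-SVP misses that at ωB97M-V/def2-TZVP by 4.0 kcal/mol; this step is itself among the 386 steps counted.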